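`C[C:10]1=[CH:6][CH2:4][S:7](=O)(=O)[CH2:3][CH:8]=[C:2]1C1OCCO1`

C4-S7 and C3-S7 have to break in the step `C[C:10]1=[CH:6][CH2:4][S:7](=O)(=O)[CH2:3][CH:8]=[C:2]1C1OCCO1>>C/[C:10]([CH:6]=[CH2:4])=[C:2](\C1OCCO1)[CH:8]=[CH2:3].O=[S:7]=O`. As drawn, from left to right, this step is a cheletropic loss of sulfur dioxide from a 2,7-dihydrothiepine 1,1-dioxide to a hexa-1,3,5-triene whose middle double bond is cis along the chain. In the triene that forms, the chain runs cis through the middle double bond, so the two other groups on that bond, one of them a methyl group, stand cis to each other; whether the bond is labelled E or Z depends only on the priority ranks of its groups.

Read from the drawing, the reactant is a seven-membered ring that holds one sulfur atom. S7 carries two oxygen atoms and is bonded to the methylene carbons C3 and C4. C4 and C3 have C6 and C8 as their next neighbours in the ring. The ring has two carbon-carbon double bonds, C6-C10 and C2-C8, and C10 and C2 are joined to each other by the single bond C10-C2. C10 carries the methyl group, and C2 carries the dioxolane ring. The methyl group and the dioxolane ring keep their bonds as drawn. On the product side, S7 stands apart with its two oxygen atoms as sulfur dioxide, and the ring carbons form an open chain whose ends are C3 and C4. C6-C10 and C2-C8 drop to single bonds. C4-C6, C8-C3 and C10-C2 rise to double bonds. The drawing gives the bonds, and it leaves open the energy and the place of the transition state.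

Energies are given in electronic energy at B3LYP-D3(BJ)/def2-SVP in the gas phase, unless something else is named, and a barrier is counted from the minimum at the reactant end of the path. By bond order is meant the Wiberg bond order in the IAO basis. The atoms to watch along the path are S7 and its two carbon neighbours, C4 and C3. The point at 25% of the stretch of the path in which the bonds change has an electronic energy at B3LYP-D3(BJ)/def2-SVP in the gas phase of 16.2 kcal/mol above the minimum at the reactant end of the path, with 2.21 Å for C4-S7 (bond order 0.47), 1.99 Å for C3-S7 (0.60).

Where on the path does the transition state lie? The transition state is reached at 50% of the stretch of the path in which the bonds change. How high does that saddle point stand above the reactant? The step has a barrier in electronic energy above the minimum at the reactant end of the path at B3LYP-D3(BJ)/def2-SVP in the gas phase that comes to 23.0 kcal/mol. Beside it stands a barrier in electronic energy above the minimum at the reactant end of the path at ωB97M-V/def2-TZVP//B3LYP-D3(BJ)/def2-SVP in the gas phase that comes to 40.0 kcal/mol. Is the transition state early or late, judged by C4-S7 and C3-S7? Early or late is judged here by the bond orders: on average the two breaking bonds have come 67% of their way at the transition state (early under 40%, late over 60%), which makes it late; the place on the way, in per cent of the stretch, is a second measure. Along the path the bonds change in one stage.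

Beyond the transition state, the bonds to read again are C4-S7 and C3-S7. The point at 75% of the stretch of the path in which the bonds change has an electronic energy at B3LYP-D3(BJ)/def2-SVP in the gas phase of 20.8 kcal/mol above the minimum at the reactant end of the path, with 2.77 Å for C4-S7 (bond order 0.07), 2.59 Å for C3-S7 (0.13). At 75% of that stretch the path is not yet at its end: the energy there lies 4.2 kcal/mol above the minimum at the product end of the path. The step carries a 16.6 kcal/mol reaction energy in electronic energy between the minima at the two ends of the path at B3LYP-D3(BJ)/def2-SVP in the gas phase. On the same geometries the more reliable ωB97M-V/def2-TZVP gives this step a reaction energy of +26.2 kcal/mol.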